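The forecaster had the drawn structures, the list of bonds that change, the level and the medium in front of it, and none of the calculated numbers. What the drawing shows is quickly told: partner A is `[BH3-:9][NH3+:8]`, which bears H9, H8, N8 and B9, and partner B is `[CH:6](=[N:7]\c1ccco1)/c1ccccc1`, which bears C6 and N7. H9 sits on B9 and H8 sits on N8, while C6 and N7 are the two ends of the double bond that joins the phenyl ring to the furyl ring. In this step the B9-H9 bond breaks and the H9-C6 bond forms, the H8-N8 bond breaks and the H8-N7 bond forms. The C6-N7 bond drops to a single bond, and the product is the amine `c1ccc(CNc2ccco2)cc1` next to `BN`.

The forecaster pictured both hydrogens moving in one cyclic transfer. It reasoned that the hydrogen on boron is hydride-like and that the imine carbon should be ready to accept it. It reasoned likewise that the hydrogen on the charged nitrogen should be acidic and that the imine nitrogen should act as a base. The forecaster thought the phenyl group would help the hydride transfer along. It argued that the furyl group would pull electron density from the imine nitrogen, so that the proton transfer should be the slower of the two to develop. The forecaster judged the two transfers well paired and the ring easy to reach, so it expected a barrier of middling height above the complex. For the geometry it expected the bond from boron to hydrogen to be clearly stretched. It expected the new bond from hydrogen to the imine nitrogen to be still long, since the proton should have moved only part of the way. With the hydride transfer thought to be near its midpoint and the proton transfer somewhat short of that, the forecaster concluded that the transition state should be central.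

Now to the geometry of the optimised saddle point. On the boron side the calculation starts from a B9-H9 distance of 1.23 Å at the reactant end of the path and arrives at a B9-H9 distance of 1.40 Å at the transition state. The forecast of 1.40 Å for B9-H9 came out exactly right, which counts as a hit. On the side of the imine nitrogen, the saddle point has an H8-N7 distance of 1.40 Å, against an H8-N7 distance of 1.02 Å at the product end of the path. For this contact, the blind forecast of 1.45 Å for H8-N7 at the transition state came out 0.05 Å too long, which counts as a hit.

How far the bonds have come is a matter of bond orders, and here by bond order is meant the Wiberg bond order in the IAO basis, by charge the IAO charge, at B3LYP-D3(BJ)/def2-SVP. Counted that way, B9-H9 has made 51% of its change in bond order at the transition state, and H8-N7 has made 34% of its change in bond order. Over the whole set, on average the four forming and breaking bonds stand at 42% of their change in bond order. As to where the saddle point lies on the path, the blind forecast that the transition state would be central holds: the transition state is central.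

That leaves the energy, for which a convention is needed: the level is ωB97X-D/def2-TZVP//B3LYP-D3(BJ)/def2-SVP in the gas phase and the energies are given in electronic energy, unless something else is named; a barrier is counted from the complex of the two partners. The climb comes out as a barrier of 20.4 kcal/mol in electronic energy above the complex of the two partners at ωB97X-D/def2-TZVP//B3LYP-D3(BJ)/def2-SVP in the gas phase. The blind forecast of 20.0 kcal/mol for the barrier in electronic energy above the complex of the two partners at ωB97X-D/def2-TZVP//B3LYP-D3(BJ)/def2-SVP in the gas phase came out 0.4 kcal/mol too low, which counts as a hit.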